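Trust nothing that cannot be read off the drawing, so begin there, at the reactant end of the path, with two separate molecules and every bond intact. The reaction as drawn is `C[N:9](C)C.CCC[C@@H:3](C)[Br:8]>>CCC[C@H:3](C)[N+:9](C)(C)C.[Br-:8]`. On the left, N9 of the amine carries three methyl groups and no charge. Its partner is a bromide: C3 carries a hydrogen, a methyl group, a propyl chain and Br8. On the right, N9 carries four carbons, C3 among them, and a formal positive charge, while Br8 stands alone with a formal negative charge. The charges balance: none on the left, one of each sign on the right. No ring is drawn anywhere. Count what must change and the list is short. One bond forms, N9-C3, and one bond breaks, C3-Br8. The three methyl groups on N9 and the propyl chain on C3 stand on both sides as they were. A doubter has three atoms to watch, N9, C3 and Br8, the only ones labelled on both sides.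

The step drawn here, read from left to right, is a Menshutkin reaction (an amine with an alkyl halide). Along the path the bonds change in one stage.

A drawing carries no energies and no bond orders. The terms for both come next. Barriers are counted from the complex of the two partners; unless something else is named they are given in electronic energy, in a conductor-like polarizable continuum model of acetonitrile, at B3LYP-D3(BJ)/ma-def2-SVP (with p functions on hydrogen); the geometries were optimised in that medium too. The bond orders are of Wiberg's kind, in the IAO basis.

A sceptic pins down the saddle point before anything else. Where does the transition state lie? The transition state comes at 41% of the stretch of the path in which the bonds change. How high is that point? The calculation arrives at a barrier of 10.3 kcal/mol in electronic energy above the complex of the two partners at B3LYP-D3(BJ)/ma-def2-SVP (with p functions on hydrogen) in a conductor-like polarizable continuum model of acetonitrile. Set beside it stands a barrier of 16.3 kcal/mol in electronic energy above the complex of the two partners at ωB97M-V/def2-TZVP//B3LYP-D3(BJ)/ma-def2-SVP (with p functions on hydrogen) in a conductor-like polarizable continuum model of acetonitrile. How far have the bond changes come at that point? Judged by how far the bond changes have come at the transition state, 40% on average (under 40% early, over 60% late), the transition state is central; the per cent of the stretch says where it lies on the way, which is another measure.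

Now look at C3 itself, the atom that both changing bonds share. What are the lengths and bond orders of N9-C3 and C3-Br8 at the middle of the stretch? 50% into the stretch of the path in which the bonds change, the electronic energy at B3LYP-D3(BJ)/ma-def2-SVP (with p functions on hydrogen) in a conductor-like polarizable continuum model of acetonitrile stands at 9.7 kcal/mol above the complex of the two partners; N9-C3 is 2.39 Å long (bond order 0.30), C3-Br8 is 2.73 Å long (0.28).

Br8 is the atom to doubt next. What remains of C3-Br8 toward the close of the stretch? 97% into that stretch the energy stands at -10.4 kcal/mol; N9-C3 is 1.75 Å long (bond order 0.79), C3-Br8 is 3.20 Å long (0.02). The point at 97% of that stretch is not the path's end: its energy stands 13.4 kcal/mol above the minimum at the product end of the path. The calculation finds a reaction energy in electronic energy between the minima at the two ends of the path at B3LYP-D3(BJ)/ma-def2-SVP (with p functions on hydrogen) in a conductor-like polarizable continuum model of acetonitrile that comes to -23.8 kcal/mol.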